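`C[C:6]1=[CH:2][CH:4]=[C:5](C(F)F)[CH2:1][S:7](=O)(=O)[CH2:10]1`

I have to break C1-S7 and C10-S7 in `C[C:6]1=[CH:2][CH:4]=[C:5](C(F)F)[CH2:1][S:7](=O)(=O)[CH2:10]1>>C[C:6](/[CH:2]=[CH:4]\[C:5](C(F)F)=[CH2:1])=[CH2:10].O=[S:7]=O`, and I make no new bond between atoms that start apart. The step drawn here, read from left to right, is a cheletropic loss of sulfur dioxide from a 2,7-dihydrothiepine 1,1-dioxide to a hexa-1,3,5-triene whose middle double bond is cis along the chain.

I read the substrate next. The drawn ring has seven members, six carbons and one sulfur. S7 carries two oxygens and is bonded to the two methylene carbons, C1 and C10. C1 is joined to C5, which bears the difluoromethyl group. C10 is joined to C6, which bears the methyl group. The two carbons on sulfur therefore have different neighbours.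

The carbon frame has to change as well. C1-C5 rises to a double bond. C4-C2 rises to a double bond. C6-C10 rises to a double bond. C5-C4 drops to a single bond, and C2-C6 drops to a single bond.

The drawing leaves three questions open, and I take them in turn. Do the two carbon-sulfur bonds go in one stage? Which goes first? How far has each gone at the saddle point?

The path has a single stage. Its saddle point has a single imaginary frequency of 254i cm-1.

Now the lengths. I start from C1-S7 at 1.85 Å at the reactant end of the path and C10-S7 at 1.83 Å. The saddle point has C1-S7 at 2.53 Å and C10-S7 at 2.12 Å at the transition state.

Which bond moves first? Along the path C1-S7 changes before C10-S7.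

Next I need a measure of progress. Charges are IAO charges and bond orders are Wiberg bond orders in the IAO basis, at B3LYP-D3(BJ)/def2-SVP. The bond order of C1-S7 at the transition state, 0.20, is smaller than that of C10-S7, 0.43. In terms of progress, C1-S7 has made 73% of its change in bond order at the transition state, and C10-S7 has made 44% of its change in bond order. The two breaking bonds have made 58% of their change in bond order on average, and this is a central transition state.

Which bond carries the motion in the imaginary mode? Of the stretching of the two breaking bonds in the imaginary mode, C10-S7 makes up 60%.

And the carbon frame at that point? I find a C1-C5 bond order of 1.56 at the transition state, a C4-C2 bond order of 1.53 and a C6-C10 bond order of 1.34. The two bonds that end up single show a C5-C4 bond order of 1.27 and a C2-C6 bond order of 1.33.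

What of the charge on sulfur? The path starts with a charge of 1.92 e on S7 at the reactant end of the path and arrives at a charge of 1.49 e on S7 at the transition state.

That settles the geometry, so I turn to the energy. How high is the climb, and where does the step end? The level here is ωB97M-V/def2-TZVP//B3LYP-D3(BJ)/def2-SVP in the gas phase and the kind of energy electronic energy with zero-point energy, save where another is named; a barrier is measured from the reactant at its lowest located minimum. The calculation gives a barrier in electronic energy with zero-point energy above the reactant at its lowest located minimum at ωB97M-V/def2-TZVP//B3LYP-D3(BJ)/def2-SVP in the gas phase that comes to 36.0 kcal/mol. The step ends with a 22.2 kcal/mol reaction energy in electronic energy with zero-point energy between the separate, relaxed molecules of the two sides at ωB97M-V/def2-TZVP//B3LYP-D3(BJ)/def2-SVP in the gas phase.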